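Groups at the reacting atoms in `O=[S:10]1(=O)[CH2:9][CH:6]=[CH:2][C:1](c2ccccc2F)=[CH:4][CH2:7]1`: S10 carries two doubly bonded oxygens and sits between two ring methylene carbons, C7 and C9. The whole step as drawn: `O=[S:10]1(=O)[CH2:9][CH:6]=[CH:2][C:1](c2ccccc2F)=[CH:4][CH2:7]1>>O=[S:10]=O.Fc1ccccc1/[C:1](=[CH:2]/[CH:6]=[CH2:9])[CH:4]=[CH2:7]`. The step drawn here, read from left to right, is a cheletropic loss of sulfur dioxide from a 2,7-dihydrothiepine 1,1-dioxide to a hexa-1,3,5-triene whose middle double bond is cis along the chain. Left side: one molecule, a seven-membered ring of one sulfur and six carbons. Going round from S10: C9, C6, C2, C1, C4, C7, then back to S10, with C6-C2 and C1-C4 as the ring's double bonds. C1 carries a phenyl ring with fluorine on an ortho carbon, and C2, C4 and C6 have one hydrogen each. Right side: two separate molecules. One is sulfur dioxide, `O=[S:10]=O`, where S10 is bonded to its two oxygens and to no carbon. The other is the open-chain triene `[CH2:9]=[CH:6]/[CH:2]=[C:1](\[CH:4]=[CH2:7])c1ccccc1F`, whose chain runs C9, C6, C2, C1, C4, C7, with the fluorophenyl group on C1 and a methylene end at both C9 and C7. Gone on the product side: C9-S10 and C7-S10. No pair of atoms is newly bonded on the product side; the changes among the chain carbons are changes of bond type. C9-C6, C2-C1 and C4-C7 each rise to a double bond. C6-C2 and C1-C4 each drop to a single bond. The energies are electronic, in the gas phase; each reaction energy is taken between the separate, relaxed molecules of the two sides; the geometries come from B3LYP-D3(BJ)/def2-SVP and stay the same at both levels. From B3LYP-D3(BJ)/def2-SVP to B3LYP-D3(BJ)/def2-TZVP this step's reaction energy goes from 13.9 kcal/mol to 17.2 kcal/mol: the reaction energy shifts by +3.3 kcal/mol. Over 137 counted steps of this class, the same change of level shifts the reaction energy by +3.2 kcal/mol in the median, by +1.7 kcal/mol to +3.9 kcal/mol in eight of ten; this step is among those counted and lies inside that span. Given a further step of the class, the class's rule gives that step's reaction energy at B3LYP-D3(BJ)/def2-TZVP as the one at B3LYP-D3(BJ)/def2-SVP plus 3.2 kcal/mol, with a margin of 1.5 kcal/mol, that span's farthest reach from its median; it is the shift's spread that the margin measures: how near either level comes to the true value is another matter. For this step the rule yields 13.9 kcal/mol plus 3.2 kcal/mol, that is 17.1 kcal/mol, against 17.2 kcal/mol at B3LYP-D3(BJ)/def2-TZVP; the two values lie 0.1 kcal/mol apart, inside the margin.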